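A: The forecaster could see the structures of this step, `Nc1ncnc2c1ncn2[C@@H]1O[C@H](CN2CCC[C@@]23CC[N:1](CCC[CH2:4][Br:8])C3)[C@@H](O)[C@H]1O>>Nc1ncnc2c1ncn2[C@@H]1O[C@H](CN2CCC[C@@]23CC[N+:1]2(CCC[CH2:4]2)C3)[C@@H](O)[C@H]1O.[Br-:8]`. It was also told that N1-C4 forms and C4-Br8 breaks, and it knew the level and the medium. It could see no number of the calculation. This is a ring closure in which an amine displaces bromide from its own chain.

B: What could it make of the energy from that alone?

A: The forecaster reasoned that two neutral groups would become an ion pair at the transition state. It argued that only their mutual attraction and the polarisability of the large molecule would ease the growing charges. It expected that charge separation to push the barrier up.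

B: Anything on the other side of the ledger?

A: The forecaster thought that a fairly basic amine nitrogen would lower the barrier. It reasoned that bromide would be a good leaving group and that C4 would be an open primary carbon. It expected the five-membered closure to be favourable. The forecaster concluded that these features would offset part of the cost of the charges.

B: And the two bonds at the saddle point?

A: For C4-Br8 the forecaster expected a strong stretch, reflecting strong ionic character. For N1-C4 it expected a fairly short distance. It reasoned that the ring constraint and the need for charge separation would both favour close approach of the nitrogen.

B: What stands behind the numbers that answer this?

A: The source of geometries and energies is the neural network potential OrbMol v2. Read electronic energy, gas phase, counted from the minimum at the reactant end of the path, where nothing else is named.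

B: How high is the barrier, then?

A: The calculation finds a 26.9 kcal/mol barrier. The blind forecast of 23.0 kcal/mol for the barrier proved 3.9 kcal/mol too low. Only one starting conformer was followed.

B: How do the two sides compare?

A: The step comes with a reaction energy of -1.0 kcal/mol, between the minima at the two ends of the path, where the products lie together as an ion pair.

B: Now the two bonds. What do they look like at the transition state?

A: The Wiberg bond orders come from GFN2-xTB. The saddle point carries an N1-C4 bond order of 0.31 at the transition state and a C4-Br8 bond order of 0.57.

B: Which distances belong to N1-C4?

A: The optimised structures give an N1-C4 distance of 1.51 Å at the product end of the path beside an N1-C4 distance of 2.09 Å at the transition state. The forecast of 2.05 Å for N1-C4 proved 0.04 Å too short.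

B: What about C4-Br8?

A: Its computed distances are a C4-Br8 distance of 1.95 Å at the reactant end of the path and a C4-Br8 distance of 2.47 Å at the transition state. The forecast of 2.60 Å for C4-Br8 proved 0.13 Å too long. The potential learned to reproduce ωB97M-V/def2-TZVPD energies and forces.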